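Student: What happens, bond by bond, when this alcohol meets this carbonyl oxide?

Tutor: Let us begin at the reactant end of the path and read the step as drawn: `C1C[C:4](=[O+:8][O-:1])C1.Clc1ccccc1C[OH:9]>>Clc1ccccc1C[O:9][C:4]1([O:8][OH:1])CCC1`. The step drawn here, read from left to right, is an addition of the O-H bond of a single water or alcohol molecule across a carbonyl oxide, computed in the gas phase.

Take the left side one molecule at a time. The first molecule, `[O-][O+]=C1CCC1`, has a four-membered ring of carbon atoms. With its labels, `C1C[C:4](=[O+:8][O-:1])C1` shows C4 double-bonded to O8, and O8 bonded in turn to O1. O8 bears a formal positive charge and O1 a formal negative charge. The second molecule, `Clc1ccccc1C[OH:9]`, is an alcohol: O9 carries H9 on one side and, on the other, a methylene group attached to a benzene ring, with a chlorine atom on the ring carbon next to that attachment.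

On the right, `Clc1ccccc1C[O:9][C:4]1([O:8][OH:1])CCC1` has no formal charges. C4 is still in the ring and now carries both O9 and O8, O8 is bonded to O1, and O1 carries the former H9. The benzene ring and the chlorine atom come through unchanged in the drawing, and so do the three methylene carbons of the four-membered ring.

Two bonds form, C4-O9 and O1-H9, and one breaks, O9-H9. C4-O8 drops to a single bond. The drawing tells us which bonds differ between the two sides, and it leaves open where the transition state stands and how the bonds share the path.

As we walk along the path, unless something else is named, barriers are counted from the complex of the two partners and given in electronic energy, in the gas phase, at B3LYP-D3(BJ)/def2-SVP. Bond orders are Wiberg bond orders in the IAO basis.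

Where on the path does the transition state lie? The transition state comes at 35% of the stretch of the path in which the bonds change. Look there at C4-O9, at O1-H9 and at O9-H9. 35% of the way along the stretch of the path in which the bonds change, the electronic energy at B3LYP-D3(BJ)/def2-SVP in the gas phase lies 10.4 kcal/mol above the complex of the two partners; C4-O9 measures 2.01 Å (bond order 0.33), O1-H9 measures 1.35 Å (0.35), O9-H9 measures 1.12 Å (0.54). For the saddle point itself, the calculation gives a barrier of 10.4 kcal/mol above the complex of the two partners, in electronic energy at B3LYP-D3(BJ)/def2-SVP in the gas phase. Beside it stands a barrier of 10.1 kcal/mol above the complex of the two partners, in electronic energy at ωB97M-V/def2-TZVP//B3LYP-D3(BJ)/def2-SVP in the gas phase.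

How far have the three bonds come at that point? At the transition state the three forming and breaking bonds stand, on average, at 30% of their change in bond order; under 40% counts as early and over 60% as late, so it is early; the per cent of the stretch measures something else, the place on the way.

And do O1-H9 and O9-H9 change as a pair or one after the other? Along the path O1-H9 and O9-H9 change together. O1-H9 and O9-H9 are about equally far along at the transition state. Along the path the bonds change in one stage.

Where on the stretch does each of the three bonds reach the middle of its change? C4-O9 is half changed at 44% of the stretch of the path in which the bonds change, O1-H9 is half changed at 41% of that stretch, and O9-H9 is half changed at 41% of that stretch.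

Now go on along the stretch and watch C4, O9, O1 and H9 once more. 99% of the way along the stretch of the path in which the bonds change, the electronic energy at B3LYP-D3(BJ)/def2-SVP in the gas phase lies 20.2 kcal/mol below the complex of the two partners; C4-O9 measures 1.42 Å (bond order 0.94), O1-H9 measures 0.98 Å (0.80), O9-H9 measures 1.85 Å (0.06). The point at 99% of that stretch is not the path's end: its energy stands 6.9 kcal/mol above the minimum at the product end of the path. The step has a reaction energy that comes to -27.1 kcal/mol between the minima at the two ends of the path, in electronic energy at B3LYP-D3(BJ)/def2-SVP in the gas phase.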